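The bonds to be made and broken in this step are named by the atom labels of the reaction as drawn, `[N-:1]=[N+:9]=[O:7].CC(C)(C)[CH:8]=[C:3](C)C>>CC(C)(C)[C@H:8]1[N:1]=[N:9][O:7][C:3]1(C)C`. As drawn, from left to right, this step is a 1,3-dipolar cycloaddition of nitrous oxide to an alkene. The left side holds two molecules. Nitrous oxide is a chain of three atoms with N9 in the middle, drawn with double bonds to N1 and to O7; N1 carries a formal negative charge and N9 a formal positive charge. The alkene has its double bond between C3 and C8. C3 carries two methyl groups, and C8 carries one hydrogen and a tert-butyl group. The right side holds one molecule, a ring of five atoms in the sequence C3, O7, N9, N1, C8. Two bonds are new on the product side: O7-C3 joins the oxygen end of the chain to the carbon with the two methyl groups, and N1-C8 joins the nitrogen end to the carbon with the tert-butyl group. O7-N9 drops to a single bond, and C3-C8 drops to a single bond. The formal charges on N1 and N9 are gone from the drawing of the ring. C8 is a stereocentre in the product, drawn with a defined configuration. Reaction energies are differences between the separate, relaxed molecules of the two sides; all energies are electronic energies in the gas phase; one set of geometries, optimised at B3LYP-D3(BJ)/def2-SVP, serves both levels. The reaction energy of this step is -10.8 kcal/mol at B3LYP-D3(BJ)/def2-SVP, -6.2 kcal/mol at B3LYP-D3(BJ)/def2-TZVP; that is a shift of +4.6 kcal/mol. For this class (152 counted steps), the median shift is +4.0 kcal/mol, with eight of ten between +3.4 kcal/mol and +4.7 kcal/mol; among those counted, this step lies inside that span. As to a further step of the class, its reaction energy at B3LYP-D3(BJ)/def2-SVP plus 4.0 kcal/mol stands for the one at B3LYP-D3(BJ)/def2-TZVP, usually to within 0.7 kcal/mol, that span's farthest reach from its median; the margin is on the shift between the two levels alone, not on how accurate either level is. For this step the rule yields -10.8 kcal/mol plus 4.0 kcal/mol, that is -6.8 kcal/mol; the value computed at B3LYP-D3(BJ)/def2-TZVP is -6.2 kcal/mol; the difference, 0.6 kcal/mol, is inside the margin.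

How often such an estimate holds was counted on some computed cases of the class; for further cases it may hold less often.

On the same geometries the more reliable ωB97M-V/def2-TZVP gives this step a reaction energy of -16.0 kcal/mol.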